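`Cl/[CH:4]=[CH:7]/[CH:8]=[CH2:3].O=C/[CH:1]=[CH:9]/C(F)(F)F`

How far does the barrier of this cycloaddition move when the trifluoromethyl group on C9 is swapped for a methoxy group?

Let us go slowly, and start with what is drawn. The diene `[CH2:3]=[CH:8]/[CH:7]=[CH:4]/Cl` carries a chlorine on C4, and its other terminus, C3, is a plain methylene end. The aldehyde partner is `O=C/[CH:1]=[CH:9]/C(F)(F)F` in one member and `CO/[CH:9]=[CH:1]/C=O` in the other. In both, C1 bears the aldehyde group and C9 bears the group that varies. C3-C9 and C4-C1 are the two bonds that form, in the same step. The change therefore sits directly on an atom that gains a bond.

What would one expect from the drawing alone? The forecaster reasoned that electrons would flow from the diene into the aldehyde partner. It reasoned that a methoxy group on C9 would push electron density into the very bond that must accept electrons and would quench much of the activating power of the aldehyde. A trifluoromethyl group on C9 should do the opposite and should make C9 a better target for attack by C3. The forecaster concluded that the trifluoromethyl member would have the lower barrier and put a figure on the gap.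

Barriers are counted from the separated molecules; unless something else is named they are given in electronic energy, in the gas phase, at ωB97M-V/def2-TZVP//B3LYP-D3(BJ)/def2-SVP. On the direction of the effect, the blind forecast that the trifluoromethyl member would have the lower barrier holds: the barrier in electronic energy above the separated molecules at ωB97M-V/def2-TZVP//B3LYP-D3(BJ)/def2-SVP in the gas phase for the methoxy member, 23.8 kcal/mol, is higher than that for the trifluoromethyl member, 13.3 kcal/mol. The blind forecast of 4.0 kcal/mol for the gap by which the trifluoromethyl member would lie below the other, both barriers taken in electronic energy above the separated molecules at ωB97M-V/def2-TZVP//B3LYP-D3(BJ)/def2-SVP in the gas phase, came out 6.5 kcal/mol too small. Set side by side, the barrier in electronic energy above the separated molecules at ωB97M-V/def2-TZVP//B3LYP-D3(BJ)/def2-SVP in the gas phase of the methoxy member lies 10.5 kcal/mol above that of the trifluoromethyl member.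

Now take the two transition states, one bond at a time. The carbon that carries the change is C9, and the bond to ask about next is C3-C9. The bond orders are of Wiberg's kind, in the IAO basis, at B3LYP-D3(BJ)/def2-SVP. At this bond, C3-C9 at the transition state of the methoxy member, 1.93 Å, is shorter than that bond at the transition state of the trifluoromethyl member, 2.10 Å. In terms of bond order, the share of its change in bond order that C3-C9 has made at the transition state of the methoxy member, 54%, is larger than that at the transition state of the trifluoromethyl member, 44%.

The other new bond is C4-C1, at the carbon bearing the chlorine. The share of its change in bond order that C4-C1 has made at the transition state of the trifluoromethyl member, 20%, and that at the transition state of the methoxy member, 23%, are about the same.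

Now compare the two bonds inside each member. C4-C1 at the transition state of the trifluoromethyl member, 2.51 Å, is longer than C3-C9, 2.10 Å, and C4-C1 at the transition state of the methoxy member, 2.54 Å, is longer than C3-C9, 1.93 Å. C3-C9 is further along than C4-C1 at the transition state of the trifluoromethyl member, and at the transition state of the methoxy member, C4-C1 is less advanced than C3-C9. As for the position on the path, the transition state is early in both members.

Where the step ends, the reaction energy in electronic energy between the separate, relaxed molecules of the two sides at ωB97M-V/def2-TZVP//B3LYP-D3(BJ)/def2-SVP in the gas phase for the trifluoromethyl member, -48.2 kcal/mol, is lower than that for the methoxy member, -37.9 kcal/mol. Beside these energies stands one more comparison of the two members: the barrier in electronic energy above the separated molecules at B3LYP-D3(BJ)/def2-SVP in the gas phase for the methoxy member, 17.0 kcal/mol, is higher than that for the trifluoromethyl member, 5.2 kcal/mol.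

And the C3-C9 distance at the transition state, how does it go with the barrier in this pair?

In this pair the lower barrier in electronic energy above the separated molecules at ωB97M-V/def2-TZVP//B3LYP-D3(BJ)/def2-SVP in the gas phase goes with the longer C3-C9 distance at the transition state.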